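I start with the drawing. The 4-bromophenyl member is `Brc1ccc(/[CH:1]=[CH:4]/[O:6][CH2:2][C:5]#[CH:7])cc1>>Brc1ccc([C@H:1]([CH:7]=[C:5]=[CH2:2])[CH:4]=[O:6])cc1`. I read along the chain. C1 carries the aryl ring and is double-bonded to C4. C4 holds O6, O6 holds the methylene carbon C2, C2 holds C5, and C5 is triple-bonded to the terminal carbon C7. The partner is `CCOC(=O)/[CH:1]=[CH:4]/[O:6][CH2:2][C:5]#[CH:7]`. Its chain is the same, with an ethoxycarbonyl group on C1 in place of the ring. That is the one change.

Now I commit to the bonds. C1-C7 forms and O6-C2 breaks. C4-O6 rises to a double bond, and C1-C4 drops to a single bond. C2-C5 rises to a double bond too. The drawn product has an aldehyde at C4 and a chain C7, C5, C2 joined by two double bonds. The reacting atoms form a ring of six atoms at the transition state. The group that varies sits directly on C1, an atom that gains a bond.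

What would such a group do? The forecaster reasoned that negative charge would gather on C1 at the transition state. It argued that a group able to accept that charge should bring the barrier down. The ester carbonyl was expected to accept it directly by conjugation. An aryl ring was expected to be a weaker acceptor than a carbonyl. Both groups should also stabilise the reactant by conjugation, and the ester should do so more strongly. The forecaster expected the gain at the transition state to outweigh that. The forecaster concluded that the ethoxycarbonyl member would have the lower barrier. It guessed a size for the gap as well.

What follows is electronic energy at ωB97M-V/def2-TZVP on geometries from B3LYP-D3(BJ)/def2-SVP in the gas phase wherever nothing else is named, with each barrier counted from the reactant at its lowest located minimum. On the ordering of the two members, the blind forecast that the ethoxycarbonyl member would have the lower barrier does not hold: the barrier in electronic energy above the reactant at its lowest located minimum at ωB97M-V/def2-TZVP//B3LYP-D3(BJ)/def2-SVP in the gas phase for the 4-bromophenyl member, 31.1 kcal/mol, is lower than that for the ethoxycarbonyl member, 34.7 kcal/mol. The blind forecast of 2.0 kcal/mol for the gap by which the ethoxycarbonyl member would lie below the other, both barriers taken in electronic energy above the reactant at its lowest located minimum at ωB97M-V/def2-TZVP//B3LYP-D3(BJ)/def2-SVP in the gas phase, came out 5.6 kcal/mol too large. For the one change on C1, the barrier in electronic energy above the reactant at its lowest located minimum at ωB97M-V/def2-TZVP//B3LYP-D3(BJ)/def2-SVP in the gas phase of the 4-bromophenyl member lies 3.6 kcal/mol below that of the ethoxycarbonyl member.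

Now the two transition states. I keep both members side by side. Charges are IAO charges and bond orders are Wiberg bond orders in the IAO basis, at B3LYP-D3(BJ)/def2-SVP. The group sits on C1. The bond to ask about next is C1-C7. C1-C7 at the transition state of the ethoxycarbonyl member, 2.21 Å, is shorter than that bond at the transition state of the 4-bromophenyl member, 2.25 Å. Then I turn to O6-C2 and the atoms around the ring. The two members are about the same in the O6-C2 distance, the charge on O6, the charge on C2 and the charge on C7, all at the transition state. How much charge sits on C1 itself? The charge on C1 at the transition state of the 4-bromophenyl member, -0.17 e, is more positive than that at the transition state of the ethoxycarbonyl member, -0.23 e. Where on the path do the two saddle points stand? The transition state is early in both members. And where does each step end? The reaction energy in electronic energy between the separate, relaxed molecules of the two sides at ωB97M-V/def2-TZVP//B3LYP-D3(BJ)/def2-SVP in the gas phase for the ethoxycarbonyl member, -15.7 kcal/mol, is higher than that for the 4-bromophenyl member, -19.9 kcal/mol. One last look at the barriers. The barrier in electronic energy above the reactant at its lowest located minimum at B3LYP-D3(BJ)/def2-SVP in the gas phase for the ethoxycarbonyl member, 30.2 kcal/mol, is higher than that for the 4-bromophenyl member, 26.8 kcal/mol.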